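I read a scheme like this one the way I read any other: what is joined to what, and which bond has to go. At the reactant end of the path stands a four-membered carbon ring with a ketone in it, `CO[C@@H:2]1[C:8](=O)[CH:1]=[C:6]1c1ccncc1`. Walk round it by the labels. C8 is the ketone carbon. C1 carries one hydrogen and is joined by the ring's double bond to C6. C6 carries a pyridine ring, attached at the carbon opposite the nitrogen. C2 carries a methoxy group and one hydrogen, and it closes the ring through its bonds to C6 and C8.

The step as drawn is `CO[C@@H:2]1[C:8](=O)[CH:1]=[C:6]1c1ccncc1>>CO/[CH:2]=[C:6](\c1ccncc1)[CH:1]=[C:8]=O`. As drawn, from left to right, this step is an electrocyclic ring opening of a cyclobutenone to a vinylketene.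

Go through the drawing bond by bond. C8-C2 breaks. C1-C6 drops to a single bond. C6-C2 rises to a double bond. C8-C1 rises to a double bond, which leaves C8 with two double bonds, one to C1 and one to its oxygen. What remains is an open chain running C2, C6, C1, C8. In the drawing, C2 keeps its methoxy group and its hydrogen, C1 keeps its hydrogen, C6 keeps the pyridine ring, and nothing inside the pyridine ring changes.

For the heights to come, unless the sentence names something else, read every energy as electronic energy at B3LYP-D3(BJ)/def2-SVP in the gas phase and every barrier as measured from the minimum at the reactant end of the path. For the bonds, bond orders are Wiberg bond orders in the IAO basis. C8-C2 is the bond to watch along the path. At 2% of the stretch of the path in which the bonds change, the electronic energy at B3LYP-D3(BJ)/def2-SVP in the gas phase is 6.8 kcal/mol above the minimum at the reactant end of the path, with C8-C2 at 1.64 Å (bond order 0.84).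

Where does that bond reach the midpoint of its change? C8-C2 reaches half of its change at 55% of the stretch of the path in which the bonds change. Where does the transition state lie? The transition state is reached at 58% of that stretch. How high is the climb to it? The climb comes out as a barrier of 21.5 kcal/mol above the minimum at the reactant end of the path, in electronic energy at B3LYP-D3(BJ)/def2-SVP in the gas phase. Beside it stands a barrier of 25.2 kcal/mol above the minimum at the reactant end of the path, in electronic energy at ωB97M-V/def2-TZVP//B3LYP-D3(BJ)/def2-SVP in the gas phase. How far has the bond change come at the top? Judged by how far the bond change has come at the transition state, 56% (under 40% early, over 60% late), the transition state is central; the per cent of the stretch says where it lies on the way, which is another measure. The path has a single stage.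

Beyond the top, C8-C2 is again the bond to look at. At 96% of the stretch of the path in which the bonds change, the electronic energy at B3LYP-D3(BJ)/def2-SVP in the gas phase is 9.4 kcal/mol above the minimum at the reactant end of the path, with C8-C2 at 2.47 Å (bond order 0.09). At 96% of that stretch the path is not yet at its end: the energy there lies 12.0 kcal/mol above the minimum at the product end of the path. For the whole step, the calculation gives a reaction energy that comes to -2.6 kcal/mol between the minima at the two ends of the path, in electronic energy at B3LYP-D3(BJ)/def2-SVP in the gas phase.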